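`COC(=O)c1cccc([C:5]#[N+:1][S-:8])c1.N#C[C:3]#[C:2]C#N`

Bonds to make: C5-C3 and S8-C2, both new on the product side of `COC(=O)c1cccc([C:5]#[N+:1][S-:8])c1.N#C[C:3]#[C:2]C#N>>COC(=O)c1cccc(-[c:5]2[n:1][s:8][c:2](C#N)[c:3]2C#N)c1`. No pair of bonded atoms ends up apart. As drawn, from left to right, this step is a 1,3-dipolar cycloaddition of a nitrile sulfide to an alkyne.

Two molecules on the left, one on the right, and every atom of the left side stands in the product. The first molecule is a benzene ring with a methyl ester group on one carbon and, meta to it, the nitrile sulfide unit. C5 is the carbon of that unit attached to the benzene ring. It is drawn with a triple bond to N1, which carries the formal plus charge, and S8, the terminal atom, carries the formal minus charge. The second molecule is the alkyne, with C3 and C2 joined by the triple bond and a cyano group on each of them. Both alkyne carbons bear the same group, so swapping the labels C3 and C2 leaves the drawn product the same structure.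

The product has a five-membered ring, an isothiazole, and its drawing has no formal charges. The ring runs C5, N1, S8, C2, C3 and back to C5. C5-N1 and C3-C2, drawn triple on the left, are ring bonds on the right. S8, terminal on the left, now has N1 and C2 as neighbours, and N1 has S8 and C5, with no substituent on either atom. C5 carries the benzene ring with its ester group as a substituent of the new ring, and the two cyano groups stand side by side on C3 and C2.

Both levels are run on one set of geometries, from B3LYP-D3(BJ)/def2-SVP; each reaction energy is taken between the separate, relaxed molecules of the two sides; the energies are electronic, in the gas phase. The reaction energy of this step is -67.4 kcal/mol at B3LYP/def2-SVP, -77.1 kcal/mol at B3LYP-D3(BJ)/def2-SVP: a shift of -9.7 kcal/mol. For this class (396 counted steps), the shift has its median at -8.8 kcal/mol; -10.6 kcal/mol to -7.0 kcal/mol holds eight of ten; this step, one of those counted, lies inside that span. With a further step of this class in hand, the class's rule gives that step's reaction energy at B3LYP-D3(BJ)/def2-SVP as the one at B3LYP/def2-SVP less 8.8 kcal/mol, usually to within 1.8 kcal/mol (how far that span reaches from its median); the margin tells how well the one level can stand in for the other in this class, not how accurate either is. Worked on this step, -67.4 kcal/mol less 8.8 kcal/mol makes -76.2 kcal/mol; the calculation at B3LYP-D3(BJ)/def2-SVP has -77.1 kcal/mol; the difference, 0.9 kcal/mol, is inside the margin.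

How often such an estimate holds was counted on some computed cases of the class; for further cases it may hold less often.

With the geometries unchanged, a better level, ωB97M-V/def2-TZVP, gives this step a reaction energy of -88.5 kcal/mol.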